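Start with what the drawing itself shows: `C[N+:5](=[CH2:6])[N-:4]C(=O)C(F)(F)F.c1coc([C:2]#[CH:3])c1>>C[N:5]1[CH2:6][C:2](c2ccco2)=[CH:3][N:4]1C(=O)C(F)(F)F`. Which groups sit on the reacting atoms? N4 carries the trifluoroacetyl group and a formal negative charge. Its neighbour N5 carries a methyl group and a formal positive charge. C6 is a methylene end, double-bonded to N5. On the other partner, C2 bears the furan ring and C3 bears one hydrogen. Which bonds have to change? Two bonds form, C6-C2 and N4-C3. C6-N5 drops to a single bond. C2-C3 is drawn triple on the left and double on the right. The product holds a five-membered ring.

As drawn, from left to right, this step is a 1,3-dipolar cycloaddition of an azomethine imine to an alkyne.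

How high should the climb be, judged from these structures alone? The forecaster reasoned that bending the linear alkyne unit would cost energy. It judged that the trifluoroacetyl group would stabilise the dipole in its ground state and add to the barrier. Against that, the forecaster expected the furyl donor to lower the orbital gap. And what should the step release? The forecaster reasoned that two new single bonds and a ring would replace pi bonding and release energy. It expected the lost delocalisation of the dipole and the price of the ring to be small offsets.

Any number needs its terms agreed. Unless something else is named, barriers are counted from the separated molecules and given in electronic energy, in the gas phase, at ωB97M-V/def2-TZVP//B3LYP-D3(BJ)/def2-SVP. On those terms the calculation finds a barrier that comes to 8.5 kcal/mol in electronic energy above the separated molecules at ωB97M-V/def2-TZVP//B3LYP-D3(BJ)/def2-SVP in the gas phase. For the height of that climb, the blind forecast of 17.0 kcal/mol for the barrier in electronic energy above the separated molecules at ωB97M-V/def2-TZVP//B3LYP-D3(BJ)/def2-SVP in the gas phase lies 8.5 kcal/mol over the calculated value.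

Is this the barrier, or only one way of quoting it? Zero-point energy gives a barrier that comes to 9.4 kcal/mol in electronic energy with zero-point energy above the separated molecules at ωB97M-V/def2-TZVP//B3LYP-D3(BJ)/def2-SVP in the gas phase. Enthalpy brings a barrier that comes to 9.1 kcal/mol in enthalpy above the separated molecules at ωB97M-V/def2-TZVP//B3LYP-D3(BJ)/def2-SVP in the gas phase. What does a free energy say? The harmonic treatment reaches a barrier that comes to 22.4 kcal/mol in free energy (harmonic, 1 atm) above the separated molecules at ωB97M-V/def2-TZVP//B3LYP-D3(BJ)/def2-SVP in the gas phase. And are the low modes a concern? Handled apart, they give a barrier that comes to 23.4 kcal/mol in free energy (low modes after Grimme, 1 atm) above the separated molecules at ωB97M-V/def2-TZVP//B3LYP-D3(BJ)/def2-SVP in the gas phase.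

One more thing must be pinned down. For dissolved molecules, the standard state of a free energy is the concentration at which every species is counted, by custom the molar one in place of a fixed gas pressure. Counted that way, the harmonic treatment yields a barrier that comes to 20.5 kcal/mol in free energy (harmonic, 1 M) above the separated molecules at ωB97M-V/def2-TZVP//B3LYP-D3(BJ)/def2-SVP in the gas phase. The low-mode treatment on the same footing comes to a barrier that comes to 21.5 kcal/mol in free energy (low modes after Grimme, 1 M) above the separated molecules at ωB97M-V/def2-TZVP//B3LYP-D3(BJ)/def2-SVP in the gas phase.

Where does the step lead? The path shows a reaction energy of -53.6 kcal/mol in electronic energy between the minima at the two ends of the path at B3LYP-D3(BJ)/def2-SVP in the gas phase. The same minima show a reaction energy of -53.3 kcal/mol in electronic energy between the minima at the two ends of the path at ωB97M-V/def2-TZVP//B3LYP-D3(BJ)/def2-SVP in the gas phase. The separated molecules show a reaction energy of -61.5 kcal/mol in electronic energy between the separate, relaxed molecules of the two sides at ωB97M-V/def2-TZVP//B3LYP-D3(BJ)/def2-SVP in the gas phase. The blind forecast of -50.0 kcal/mol for the reaction energy in electronic energy between the separate, relaxed molecules of the two sides at ωB97M-V/def2-TZVP//B3LYP-D3(BJ)/def2-SVP in the gas phase lies 11.5 kcal/mol over the calculated value.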